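Which bonds have to be made and broken in `N1=[C:8]([CH3:1])[CH2:7]1.N#C[CH:5]=[O:2]>>N#C[CH:5]([OH:2])[CH2:7]N=[C:8]=[CH2:1]`, and how high is the barrier of this step?

What changes in this step is this: a carbon-carbon bond forms, a hydrogen-oxygen bond forms, a carbon-carbon bond breaks, a carbon-hydrogen bond breaks, a carbon-carbon single bond becomes a double bond and a carbon-oxygen double bond becomes a single bond; the class of this step holds steps that start from two molecules, taken from a public data set and computed anew, that share one pattern of such changes with it. Of a structure only the changing bonds, and which of them have an atom in common, decide on membership; 10 non-hydrogen atoms is the largest member's size.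

C7-C5 and O2-H1 have to be made, and C7-C8 and C1-H1 have to be broken. One reactant is a three-membered ring of nitrogen, C8 and C7, with a double bond between the nitrogen and C8. C8 carries a methyl group, whose carbon is C1 and one of whose hydrogens is H1; C7 is the ring's methylene carbon. The other reactant is an aldehyde: C5 carries one hydrogen and a cyano group and is doubly bonded to O2. The new bond C7-C5 joins the ring's methylene carbon to the aldehyde carbon, and the new bond O2-H1 takes H1 from the methyl group to the oxygen. The ring opens where C7-C8 breaks. C1-C8 rises to a double bond and C5-O2 drops to a single bond. At the saddle point the reacting atoms C7, C5, O2, H1, C1 and C8 form a ring of six atoms. The product is an open chain: O2 is now a hydroxyl group on C5, C7 links C5 to the nitrogen, and C8 bears double bonds to the nitrogen and to C1, now a terminal methylene.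

The geometries come from B3LYP-D3(BJ)/def2-SVP; the barriers, electronic energies in the gas phase, count from the separated molecules. From B3LYP/def2-SVP to B3LYP-D3(BJ)/def2-SVP this step's barrier goes from 45.8 kcal/mol to 40.5 kcal/mol: by -5.3 kcal/mol. Of its class 48 steps are computed alike: for them that move has a median of -7.3 kcal/mol, and eight of ten lie between -8.4 kcal/mol and -6.2 kcal/mol: this step lies over the upper end of that span. The barrier at B3LYP/def2-SVP with the class's median added came within 1.1 kcal/mol of the barrier at B3LYP-D3(BJ)/def2-SVP in eight of ten or more of these steps: allow for as much on a next step of the class. If nothing is added, this step's barrier at B3LYP/def2-SVP is 5.3 kcal/mol off the one at B3LYP-D3(BJ)/def2-SVP; with the median added the sum reads 38.5 kcal/mol and misses by 2.0 kcal/mol: outside the allowance. The 48 steps counted include this step.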